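Which bonds change in this step, and what sits at the atoms that react?

Start from the drawing, `COC[C@@H:5]1[CH:2]=[CH:1][CH2:7][O:4][C:9]1=O>>COC/[CH:5]=[CH:2]\[CH:1]=[CH2:7].O=[C:9]=[O:4]`, where a methoxymethyl group stands on C5, which also carries one hydrogen and is the one stereocentre of the reactant. Beside C5 stand the carbonyl carbon C9 and the alkene carbon C2. As drawn, from left to right, this step is a retro-hetero-Diels-Alder loss of carbon dioxide from a 3,6-dihydro-2-pyranone to a diene.

The reactant `COC[C@@H:5]1[CH:2]=[CH:1][CH2:7][O:4][C:9]1=O` is a ring of six atoms: C5, C2, C1, C7, O4 and C9, with a double bond between C2 and C1 and a carbonyl oxygen on C9. C7 is a methylene carbon joined to the ring oxygen O4. Two bonds break, C5-C9 and C7-O4. C9 leaves with its two oxygens as carbon dioxide `O=[C:9]=[O:4]`, in which O4-C9 rises to a double bond. The remaining four carbons make up the diene `[CH2:7]=[CH:1]/[CH:2]=[CH:5]\COC`: C5-C2 rises to a double bond, C1-C7 rises to a double bond, and C2-C1 drops to a single bond. The stereocentre at C5 is gone in the diene, where C5-C2 is drawn cis, with the methoxymethyl group and C1 on the same side.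

No structure was relaxed in a solvent model: each such model acts on the gas-phase geometries as they are; one level serves throughout, B3LYP-D3(BJ)/def2-SVP, and the energies are electronic; every barrier is taken from the reactant at its lowest located minimum. This step's barrier is 43.9 kcal/mol in a conductor-like polarizable continuum model of acetonitrile and 44.5 kcal/mol in the SMD (solvation model based on density) continuum model of acetonitrile: a change of +0.6 kcal/mol. Across the 493 steps counted in this class, eight of ten shifts lie from +0.3 kcal/mol to +1.1 kcal/mol, around a median of +0.7 kcal/mol; this step, itself counted, lies within that span. When a further step of the class is taken up, the barrier in the SMD model of acetonitrile is estimated as the one in the conductor-like model of acetonitrile plus 0.7 kcal/mol; the margin on that is 0.4 kcal/mol, the span's greatest distance from the median; such a margin leaves each model's own error aside; the margin of this class is larger than half of its median shift (0.4 kcal/mol against 0.7 kcal/mol): in eight of ten counted steps the barrier shifts the same way, by +0.3 kcal/mol at one end and +1.1 kcal/mol at the other. For the step at hand, 43.9 kcal/mol plus 0.7 kcal/mol gives 44.6 kcal/mol, while the SMD model of acetonitrile gives 44.5 kcal/mol, a distance of 0.1 kcal/mol, inside the margin; had nothing been added, 0.6 kcal/mol would lie between the two.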